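How high is the climb to open this small ring at its one breaking bond? Here is what we have on the board: `CC(C)C[C:6]1=[CH:4][O:1][C:8]1(C)C>>CC(C)C[C:6]([CH:4]=[O:1])=[C:8](C)C`. As drawn, from left to right, this step is a four-electron ring opening of a 2H-oxete.

Let us read the left side slowly. It holds a ring of four atoms. Oxygen O1 links C4 and C8. C4 carries one hydrogen and a double bond to C6. C6 carries the isobutyl chain, and C8 carries two methyl groups.

Now the right side. The ring is gone. O1 and C4 make up an aldehyde group, which hangs on C6. C6 keeps its isobutyl chain and is double-bonded to C8, which still carries both methyl groups.

Setting the two drawings side by side, we see that one bond breaks: O1-C8. The rest of the ring shifts as well. O1-C4 rises to a double bond, C6-C8 rises to a double bond, and C4-C6 drops to a single bond.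

That leaves us with some open questions. How far must O1-C8 stretch before the system passes the top? Do the other three bonds move with it, and how far have they got by then? Which end of the breaking bond takes on electrons, O1 or C8?

Charges are IAO charges and bond orders are Wiberg bond orders in the IAO basis, at B3LYP-D3(BJ)/def2-SVP. We begin with the stretch: the path opens with an O1-C8 distance of 1.49 Å at the reactant end of the path and arrives at an O1-C8 distance of 2.07 Å at the transition state. The saddle point shows O1-C8 with a bond order of 0.43. O1-C8 has covered 55% of the way to its product bond order.

Now the other three bonds of the ring. The same structure has O1-C4 with a bond order of 1.38, C6-C8 with a bond order of 1.17 and C4-C6 with a bond order of 1.50.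

Next we turn to the two ends of the breaking bond. At the oxygen end we set a charge of -0.39 e on O1 at the reactant end of the path beside a charge of -0.48 e on O1 at the transition state. At the carbon end the pair is a charge of 0.25 e on C8 at the reactant end of the path and a charge of 0.26 e on C8 at the transition state.

Where between reactant and product does this structure lie? The saddle point is central, and the path has a single stage.

Only now do we come back to our opening question. The level is ωB97X-D/def2-SVP//B3LYP-D3(BJ)/def2-SVP in the gas phase, the energies are given in electronic energy and a barrier is counted from the reactant at its lowest located minimum, unless something else is named. The climb to the saddle point comes out as a 31.0 kcal/mol barrier at ωB97X-D/def2-SVP//B3LYP-D3(BJ)/def2-SVP in the gas phase, in electronic energy, above the reactant at its lowest located minimum. Beyond the top the ring is open, and the step ends at a -18.7 kcal/mol reaction energy at ωB97X-D/def2-SVP//B3LYP-D3(BJ)/def2-SVP in the gas phase, in electronic energy, between the reactant and the product, each at its lowest located minimum.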